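In `[N-:9]=[N+:7]=[O:6].C/[CH:2]=[CH:4]\C=O>>C[C@H:2]1[O:6][N:7]=[N:9][C@H:4]1C=O`, two bonds have to be made: O6-C2 and N9-C4. And what has to be broken? Nothing outright, as drawn: O6-N7 drops to a single bond, and C2-C4 drops to a single bond.

Look at the atoms for a moment. O6 and N9 are the two ends of the nitrous oxide, with N7 between them. C2 carries the methyl group and C4 carries the carbonyl group. So O6 joins the carbon with the methyl group, N9 joins the carbon with the carbonyl group, and a ring of five atoms closes: C2, O6, N7, N9 and C4. The step drawn here, read from left to right, is a 1,3-dipolar cycloaddition of nitrous oxide to an alkene.

Where does the calculation come in? It locates a saddle point between the two sides. There the reacting atoms form a ring of five atoms, and the shape is s-cis: the oxygen of the carbonyl group on C4 stands on the same side of its bond to C4 as the double bond C2-C4. That saddle point and the minima on both sides were optimised at B3LYP-D3(BJ)/def2-SVP in the gas phase. Every other level you meet in this case is a single point on those geometries.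

That leaves you with open questions. How high is the barrier at each level? What does each level give for the reaction energy? And how far does each barrier stand from the one at the geometry's own level?

Begin where the geometry was found. Unless something else is named, barriers are counted from the separated molecules and given in electronic energy, in the gas phase, at B3LYP-D3(BJ)/def2-SVP. Your starting number is a barrier of 23.8 kcal/mol in electronic energy above the separated molecules at B3LYP-D3(BJ)/def2-SVP in the gas phase. Now keep the structures and take another level. What do you get? The next number is a barrier of 26.4 kcal/mol in electronic energy above the separated molecules at B3LYP/6-31G(d)//B3LYP-D3(BJ)/def2-SVP in the gas phase. Then comes a barrier of 26.0 kcal/mol in electronic energy above the separated molecules at PBE0-D3(BJ)/def2-TZVP//B3LYP-D3(BJ)/def2-SVP in the gas phase. A further name on your list brings a barrier of 28.0 kcal/mol in electronic energy above the separated molecules at ωB97X-D/def2-SVP//B3LYP-D3(BJ)/def2-SVP in the gas phase. The last level has that same name with another basis set, and there you read a barrier of 31.2 kcal/mol in electronic energy above the separated molecules at ωB97X-D/def2-TZVP//B3LYP-D3(BJ)/def2-SVP in the gas phase.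

Now the two ends of the path. You begin again with a reaction energy that comes to -2.1 kcal/mol in electronic energy between the separate, relaxed molecules of the two sides at B3LYP-D3(BJ)/def2-SVP in the gas phase. Next stands a reaction energy that comes to -2.3 kcal/mol in electronic energy between the separate, relaxed molecules of the two sides at B3LYP/6-31G(d)//B3LYP-D3(BJ)/def2-SVP in the gas phase. After it you have a reaction energy that comes to -6.2 kcal/mol in electronic energy between the separate, relaxed molecules of the two sides at PBE0-D3(BJ)/def2-TZVP//B3LYP-D3(BJ)/def2-SVP in the gas phase. The list continues with a reaction energy that comes to -6.9 kcal/mol in electronic energy between the separate, relaxed molecules of the two sides at ωB97X-D/def2-SVP//B3LYP-D3(BJ)/def2-SVP in the gas phase. It closes with a reaction energy that comes to -3.9 kcal/mol in electronic energy between the separate, relaxed molecules of the two sides at ωB97X-D/def2-TZVP//B3LYP-D3(BJ)/def2-SVP in the gas phase.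

Back to the barriers, then, for the remaining question: how far is each one from your starting number? Take the levels in the same order as before. Set against B3LYP-D3(BJ)/def2-SVP, B3LYP/6-31G(d)//B3LYP-D3(BJ)/def2-SVP raises the barrier, counted from the separated molecules, by 2.6 kcal/mol; both barriers are in electronic energy in the gas phase. For the next level, set against B3LYP-D3(BJ)/def2-SVP, PBE0-D3(BJ)/def2-TZVP//B3LYP-D3(BJ)/def2-SVP raises the barrier, counted from the separated molecules, by 2.2 kcal/mol; both barriers are in electronic energy in the gas phase. On to the third, where set against B3LYP-D3(BJ)/def2-SVP, ωB97X-D/def2-SVP//B3LYP-D3(BJ)/def2-SVP raises the barrier, counted from the separated molecules, by 4.2 kcal/mol; both barriers are in electronic energy in the gas phase. And for the last one, set against B3LYP-D3(BJ)/def2-SVP, ωB97X-D/def2-TZVP//B3LYP-D3(BJ)/def2-SVP raises the barrier, counted from the separated molecules, by 7.4 kcal/mol; both barriers are in electronic energy in the gas phase.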